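Here is today's step, and I want you to read it slowly, atom by atom: `[CH2:4]=[N+:1]=[N-:6].CC(=O)OC[C:3]1=[CH:2]CCC1>>CC(=O)OC[C@@:3]12CCC[C@@H:2]1[N:6]=[N:1][CH2:4]2`. The forecaster reasoned at first sight that the ester group would be remote from the double bond and would act on it only through a weak pull. It thought of the alkene as a simple unactivated olefin.

The step drawn here, read from left to right, is a 1,3-dipolar cycloaddition of a diazo compound to an alkene. Partner A is `[CH2:4]=[N+:1]=[N-:6]`, which bears N1, C4 and N6, and partner B is `CC(=O)OC[C:3]1=[CH:2]CCC1`, which bears C2 and C3.

What has to change? Follow the labels and you will see it. C4 and C3 join in a new bond, N6 and C2 join in a new bond, and C3-C2 and C4-N1 each drop to a single bond. The drawn product carries a new five-membered ring fused to the old cyclopentane ring. Look at C3 as well: it carries the side chain with the ester group, and it ends up with four carbon neighbours.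

So what would you expect from the structures alone? The forecaster reasoned that C4 would be the nucleophilic end of the dipole and that C4-C3 should lead on electronic grounds. C3 would become a quaternary centre, and the forecaster expected that to push C4-C3 back to a somewhat longer distance. The forecaster expected the nitrogen end to lag, with N6-C2 the longer of the two forming bonds.

What about the height of the climb? The forecaster reasoned that the extra substitution at C3 and the ring would raise the barrier somewhat above that of a simple alkene. And the look of the saddle point? The forecaster reasoned that the addition should be strongly exothermic. It expected an early saddle point, with both forming bonds still long.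

Now open the calculation, and let me fix the convention for you. The setting, unless another is named: free energy (low modes after Grimme, 1 atm), ωB97M-V/def2-TZVP//B3LYP-D3(BJ)/def2-SVP, the gas phase, with a barrier measured from the complex of the two partners. What kind of path do you get? The path has a single stage, and the saddle point on it has a single imaginary frequency of 471i cm-1.

How high is that saddle point? Begin on the electronic side, where you meet an 11.8 kcal/mol barrier at B3LYP-D3(BJ)/def2-SVP in the gas phase, in electronic energy, above the separated molecules. The barrier we came for is a 25.6 kcal/mol barrier at ωB97M-V/def2-TZVP//B3LYP-D3(BJ)/def2-SVP in the gas phase, in free energy (low modes after Grimme, 1 atm), above the complex of the two partners. The blind forecast of 23.0 kcal/mol for the barrier in free energy (low modes after Grimme, 1 atm) above the complex of the two partners at ωB97M-V/def2-TZVP//B3LYP-D3(BJ)/def2-SVP in the gas phase lies 2.6 kcal/mol under the calculated value.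

And the far end of the path? Next comes a -28.3 kcal/mol reaction energy at ωB97M-V/def2-TZVP//B3LYP-D3(BJ)/def2-SVP in the gas phase, in free energy (low modes after Grimme, 1 atm), between the minima at the two ends of the path.

Go back to the saddle point and take out your ruler. Begin with the carbon-carbon contact, where the optimised structure has C4-C3 at 2.25 Å at the transition state. The forecast of 2.30 Å for C4-C3 is 0.05 Å longer than the calculated value and counts as a hit. Now the carbon-nitrogen contact, for which you read N6-C2 at 2.28 Å. The forecast of 2.50 Å for N6-C2 is 0.22 Å longer than the calculated value. For scale, compare the finished ring, with C4-C3 at 1.55 Å at the product end of the path and N6-C2 at 1.48 Å.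

What does it cost the two molecules to take up their shapes at the saddle point? The electronic distortion energy of partner A at B3LYP-D3(BJ)/def2-SVP in the gas phase, 19.3 kcal/mol, is larger than that of partner B, 10.3 kcal/mol. Against that stands an electronic interaction energy of -17.9 kcal/mol between the two distorted partners at the transition state at B3LYP-D3(BJ)/def2-SVP in the gas phase.

How far have the bonds come at that point? The charges are IAO charges and the bond orders are of Wiberg's kind, in the IAO basis, at B3LYP-D3(BJ)/def2-SVP. In the forming ring you find C4-C3 with a bond order of 0.35 at the transition state and N6-C2 with a bond order of 0.30. The old bonds of the two partners still show C4-N1 with a bond order of 1.31, C3-C2 with a bond order of 1.52 and N1-N6 with a bond order of 2.27. Now look at the motion across the saddle point: of the stretching of the two forming bonds in the imaginary mode, C4-C3 makes up 64%. Put the two forming bonds side by side once more. The two forming bonds have made 33% of their change in bond order on average at the transition state, and the calculation assigns a synchronicity of 0.92 at the transition state. The blind forecast that the transition state would be early holds: the saddle point is early.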